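I start with the drawing: `CCC[N+:6]([B-:8](Cl)(Cl)[CH2:2][CH:3]=[CH2:1])=[CH2:5]>>CCC[N:6]([B:8](Cl)Cl)[CH2:5][CH2:1][CH:3]=[CH2:2]`. B8 carries two chlorines and the allyl group, bound through C2. C3 stands next to C2, and C1 is the methylene end of that allyl group. N6 carries a propyl group and is bonded to B8. C5 is a methylene end, double-bonded to N6.

As drawn, from left to right, this step is a transfer of the allyl group from boron to the imine carbon within the adduct of an allylborane with an imine, over a ring of six, giving an aminoborane.

Now I list the changes. C1-C5 forms. C2-B8 breaks. C1-C3 drops to a single bond. C3-C2 rises to a double bond. N6-C5 drops to a single bond. B8-N6 is drawn single on both sides, and I leave it open for now.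

Next, the saddle point. How long are the forming and the breaking bond there? The optimised structure has 2.07 Å for C1-C5 and 1.93 Å for C2-B8 at the transition state. For scale, I set beside them a C1-C5 distance of 1.54 Å at the product end of the path and a C2-B8 distance of 1.63 Å at the reactant end of the path. The ring at the saddle point is a boat.

Now bond orders. Bond orders are Wiberg bond orders in the IAO basis and charges are IAO charges, at B3LYP-D3(BJ)/def2-SVP. How far has each bond come? C1-C5 has made 48% of its change in bond order at the transition state, and C2-B8 has made 39% of its change in bond order. I note a synchronicity of 0.90 at the transition state. What of the other ring bonds? The saddle point carries a bond order of 1.37 for C3-C2 at the transition state, a bond order of 1.44 for C1-C3 and a bond order of 1.35 for N6-C5. And B8-N6, the bond I left open? I read a bond order of 0.98 for B8-N6.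

Where does this point lie between the two ends? The saddle point is central. Does the path have stages? Along the path the bonds change in one stage.

Now I turn to energy. Unless something else is named, an energy here is an electronic energy at B3LYP-D3(BJ)/def2-TZVP on geometries from B3LYP-D3(BJ)/def2-SVP in the gas phase and a barrier is counted from the minimum at the reactant end of the path. How high is the climb? The calculation gives a 13.8 kcal/mol barrier in electronic energy above the minimum at the reactant end of the path at B3LYP-D3(BJ)/def2-TZVP//B3LYP-D3(BJ)/def2-SVP in the gas phase. Where does the step end? The path closes with a -22.2 kcal/mol reaction energy in electronic energy between the minima at the two ends of the path at B3LYP-D3(BJ)/def2-TZVP//B3LYP-D3(BJ)/def2-SVP in the gas phase.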